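Here is the step I have to run in my head: `C=C/[CH:1]=[N+:4](/C)[CH2-:9].CO[C:6]#[C:7]C>>C=C[C@@H:1]1[N:4](C)[CH2:9][C:6](OC)=[C:7]1C`.

The forecaster thought first of the negative charge shared by C1 and C9 across the positive nitrogen N4. The step drawn here, read from left to right, is a 1,3-dipolar cycloaddition of an azomethine ylide to an alkyne. Partner A is `C=C/[CH:1]=[N+:4](\[CH2-:9])C`, which bears C1, N4 and C9, and partner B is `C[C:7]#[C:6]OC`, which bears C6 and C7.

I read the drawing before anything else. C1 carries the vinyl group. C9 is a bare methylene end. N4 carries a methyl group. On the alkyne, C6 carries the methoxy group and C7 carries a methyl group. Two bonds form: C1-C7 and C9-C6. One ring closes, and it holds five atoms: C1, N4, C9, C6 and C7. C1-N4 drops to a single bond. The triple bond C7-C6 ends up as a double bond. That much is certain from the page.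

Now the reasoning from the structures alone. The forecaster reasoned that C9 should hold the more concentrated charge. It thought the vinyl group should spread the share on C1 and make that end the softer one. It reasoned that the methoxy group should push density onto C7 and leave C6 relatively poor in electrons. The forecaster concluded that C9 should reach toward C6 first. It expected C1 to approach C7 more reluctantly. It expected C9-C6 to be clearly shorter than C1-C7 at the transition state.

The barrier came next. The forecaster judged both partners electron-rich. It expected a frontier match without strong polarization. It thought the linear alkyne should be a less willing partner because it must bend. The forecaster concluded that the high reactivity of the ylide should outweigh that bending. It expected an early transition state because the addition should give off much energy. Both forming bonds should still be long there.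

Now I turn to the calculation, one question at a time. I begin with the saddle point itself. It carries a single imaginary frequency of 263i cm-1. Of the stretching of the two forming bonds in the imaginary mode, C9-C6 makes up 88%.

I take C9-C6 now. The optimised structure has C9-C6 at 2.30 Å at the transition state. The forecast of 2.20 Å for C9-C6 came out 0.10 Å too short, which counts as a hit.

The other bond is C1-C7. Here the optimised structure has C1-C7 at 2.90 Å. The forecast of 2.50 Å for C1-C7 came out 0.40 Å too short.

For scale I look at the closed ring, which has C1-C7 at 1.53 Å at the product end of the path and C9-C6 at 1.50 Å.

How far have the two new bonds come? The charges are IAO charges and the bond orders are of Wiberg's kind, in the IAO basis, at B3LYP-D3(BJ)/def2-SVP. I read a bond order of 0.11 for C1-C7 at the transition state and a bond order of 0.23 for C9-C6. The bonds of the old framework show a bond order of 1.30 for C1-N4, a bond order of 2.49 for C7-C6 and a bond order of 1.33 for N4-C9. C1-C7 stands at 11% of its change in bond order, and C9-C6 stands at 22% of its change in bond order. The two forming bonds have made 16% of their change in bond order on average. The blind forecast that the transition state would be early holds: the transition state is early.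

Which way does charge run? Partner A has given up 0.13 e of charge at the transition state, and partner B has taken up 0.13 e of charge at the transition state.

Now the orbitals. Partner A has the HOMO of partner A at -4.2 eV at B3LYP-D3(BJ)/def2-SVP and the LUMO of partner A at -0.9 eV at B3LYP-D3(BJ)/def2-SVP. Partner B has the HOMO of partner B at -6.2 eV at B3LYP-D3(BJ)/def2-SVP and the LUMO of partner B at 1.5 eV at B3LYP-D3(BJ)/def2-SVP. The gap from the HOMO of partner A to the LUMO of partner B at B3LYP-D3(BJ)/def2-SVP, 5.7 eV, is larger than the gap from the HOMO of partner B to the LUMO of partner A at B3LYP-D3(BJ)/def2-SVP, 5.2 eV.

Energies are the last thing I need. Unless something else is named, barriers are counted from the separated molecules and given in electronic energy, in the gas phase, at ωB97M-V/def2-TZVP//B3LYP-D3(BJ)/def2-SVP. Reaching the saddle point means bending both molecules. The electronic distortion energy of partner A at B3LYP-D3(BJ)/def2-SVP in the gas phase, 3.6 kcal/mol, is smaller than that of partner B, 7.9 kcal/mol. Against that cost stands an electronic interaction energy of -13.0 kcal/mol between the two distorted partners at the transition state at B3LYP-D3(BJ)/def2-SVP in the gas phase.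

What does the whole step deliver? The calculation arrives at a -89.6 kcal/mol reaction energy in electronic energy between the separate, relaxed molecules of the two sides at ωB97M-V/def2-TZVP//B3LYP-D3(BJ)/def2-SVP in the gas phase.

Two barriers remain, and I take them in turn. Computed, the step has a 6.3 kcal/mol barrier in electronic energy above the complex of the two partners at ωB97M-V/def2-TZVP//B3LYP-D3(BJ)/def2-SVP in the gas phase. Next comes a 1.3 kcal/mol barrier in electronic energy above the separated molecules at ωB97M-V/def2-TZVP//B3LYP-D3(BJ)/def2-SVP in the gas phase. The blind forecast of 13.0 kcal/mol for the barrier in electronic energy above the separated molecules at ωB97M-V/def2-TZVP//B3LYP-D3(BJ)/def2-SVP in the gas phase came out 11.7 kcal/mol too high.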